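On seeing the two structures, the forecaster thought of a vinylic hydrogen being handed straight across to a carbonyl oxygen while the carbon that gives it up bonds to the carbonyl carbon. The drawn structures show what has to happen. The reaction is `C=[CH2:6].ON(O)[C:4](O)=[O:8]>>C=[CH:6][C:4](O)(N(O)O)[OH:8]`, and partner A is `C=[CH2:6]`, which bears H6 and C6, and partner B is `[O:8]=[C:4](O)N(O)O`, which bears C4 and O8. C4-C6 forms, O8-H6 forms, C6-H6 breaks, and the carbonyl group ends as a hydroxyl group on a carbon that now carries four substituents. The hydrogen comes from the same carbon that makes the new carbon-carbon bond, so the reacting atoms C4, C6, H6 and O8 must close a ring of four atoms at the transition state.

The forecaster reasoned that such a small ring would give the moving hydrogen poor overlap with both of its neighbours. It reasoned that a vinylic carbon-hydrogen bond should be costly to break. The forecaster argued that the hydroxyl group and the dihydroxyamino group on C4 would feed lone-pair density into the carbonyl group, so that C4 should be a poor target for an unactivated alkene carbon. From these three points a very high barrier was expected. The forecaster assumed that the bonds traded would be of roughly equal worth, so that no driving force would pull the transition state toward the reactant side. For the geometry, the forecaster pictured C6-H6 as strongly stretched and expected O8-H6 to be short already, with the hydrogen transfer and the carbon-carbon bond both a long way through. It concluded that the transition state should be late.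

Now to the computed saddle point, beginning with the bond that has to go. The vinylic bond starts with C6-H6 at 1.09 Å at the reactant end of the path. The optimised saddle point has C6-H6 at 1.31 Å at the transition state. For this stretched bond, the forecast of 1.42 Å for C6-H6 was 0.11 Å too long, which counts as a hit. The hydrogen's new partner comes next: the same structure shows O8-H6 at 1.38 Å, against O8-H6 at 0.97 Å at the product end of the path. The blind forecast of 1.22 Å for O8-H6 at the transition state was 0.16 Å too short. The carbon-carbon contact completes the ring, with C4-C6 at 1.82 Å and C4-C6 at 1.51 Å at the product end of the path.

What moves when the system crosses the top? The saddle point has a single imaginary frequency of 1882i cm-1. Within that motion, C6-H6 makes up 51% of the stretching of the three forming and breaking bonds in the imaginary mode, and O8-H6 makes up 48% of the stretching of the three forming and breaking bonds in the imaginary mode.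

How far each bond has come is a question for bond orders, and a word on terms is needed: by bond order is meant the Wiberg bond order in the IAO basis, by charge the IAO charge, at B3LYP-D3(BJ)/def2-SVP. On that measure, C4-C6 stands at 56% of its change in bond order at the transition state, and C6-H6 stands at 55% of its change in bond order. For the bond to oxygen, O8-H6 stands at 32% of its change in bond order. Across the set, on average the three forming and breaking bonds stand at 48% of their change in bond order. As to where the saddle point lies on the path, the blind forecast that the transition state would be late does not hold: the transition state is central.

There remains the height of the climb. The convention for the energies is this: barriers are counted from the separated molecules; unless something else is named they are given in electronic energy, in the gas phase, at M06-2X/def2-TZVP//B3LYP-D3(BJ)/def2-SVP. The cost of bending each molecule into its shape at the saddle point can be set side by side: the electronic distortion energy of partner A at B3LYP-D3(BJ)/def2-SVP in the gas phase, 23.5 kcal/mol, is smaller than that of partner B, 31.6 kcal/mol. Between the two bent molecules the calculation finds an electronic interaction energy of 13.9 kcal/mol between the two distorted partners at the transition state at B3LYP-D3(BJ)/def2-SVP in the gas phase. The climb itself comes out as a barrier in electronic energy above the separated molecules at M06-2X/def2-TZVP//B3LYP-D3(BJ)/def2-SVP in the gas phase that comes to 71.7 kcal/mol. Against that figure, the blind forecast of 62.0 kcal/mol for the barrier in electronic energy above the separated molecules at M06-2X/def2-TZVP//B3LYP-D3(BJ)/def2-SVP in the gas phase was 9.7 kcal/mol too low.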